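`C1CC1[N+:2](=[CH2:3])[O-:8].Fc1cc(F)cc([C:7]#[N:5])c1`

A cyclopropyl ring sits on N2 of the nitrone, and a phenyl ring with two fluorine atoms, each meta to the cyano group, sits on C7 of the nitrile: `C1CC1[N+:2](=[CH2:3])[O-:8].Fc1cc(F)cc([C:7]#[N:5])c1>>Fc1cc(F)cc([C:7]2=[N:5][CH2:3][N:2](C3CC3)[O:8]2)c1`. As drawn, from left to right, this step is a 1,3-dipolar cycloaddition of a nitrone to a nitrile.

In `[CH2:3]=[N+:2]([O-:8])C1CC1`, N2 carries the cyclopropyl ring, a double bond to the methylene carbon C3, and O8. N2 bears the formal positive charge and O8 the formal negative charge. The reacting unit therefore runs C3, N2, O8, with N2 in the middle and C3 and O8 as its two ends. Beyond N2, C3 carries two hydrogens and nothing else. In `[N:5]#[C:7]c1cc(F)cc(F)c1`, the cyano group is C7 triple-bonded to N5. N5 is the end of the molecule and carries no substituent. The two ring positions flanking the attachment of C7 carry hydrogen, and the fluorine atoms sit on the next ring carbons.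

Two new bonds form in this step. The methylene carbon bonds to the nitrile nitrogen, so C3-N5 forms. The oxygen bonds to the nitrile carbon, so O8-C7 forms. C3-N2 drops to a single bond, and N5-C7 drops to a double bond. N2-O8 is drawn as a single bond on both sides. At the saddle point, C3, N5, C7, O8 and N2 make up a ring of five atoms.

What is new in `Fc1cc(F)cc([C:7]2=[N:5][CH2:3][N:2](C3CC3)[O:8]2)c1` is a neutral ring of five atoms: C3 now stands as a methylene between two nitrogens, and C7 bears the fluorinated phenyl ring, O8 and a double bond to N5.

Geometries from B3LYP-D3(BJ)/def2-SVP; on them electronic energies in the gas phase, barriers from the separated molecules. At M06-2X/def2-TZVP this step's barrier is 13.0 kcal/mol, at ωB97M-V/def2-TZVP 11.7 kcal/mol: a move by -1.3 kcal/mol. Among the 49 steps of its class computed alike the median move is -1.3 kcal/mol; between -1.9 kcal/mol and -0.8 kcal/mol lie eight of ten: this step lies inside that span. What to allow for on a next step of this class computed alike: 0.6 kcal/mol around the barrier at M06-2X/def2-TZVP with the class's median added, as in eight of ten or more of these steps. For this step the sum is 11.7 kcal/mol and the barrier at ωB97M-V/def2-TZVP 11.7 kcal/mol: 0.0 kcal/mol apart, within the allowance; taken as it is, the barrier at M06-2X/def2-TZVP misses that at ωB97M-V/def2-TZVP by 1.3 kcal/mol; this step is itself among the 49 steps counted.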